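The reaction `CC[N:8]=[N+:2]=[N-:9].C[C:1]#[C:4]c1ccco1>>CC[n:8]1[n:2][n:9][c:4](-c2ccco2)[c:1]1C` asks for two new bonds, N8-C1 and N9-C4, and the drawing breaks none. On the left stands the azide `CC[N:8]=[N+:2]=[N-:9]`. Its chain of three nitrogens runs from N8, which carries the ethyl group, through N2, which bears the formal positive charge, to N9, which bears the formal negative charge. Beside it stands the alkyne `C[C:1]#[C:4]c1ccco1`, whose carbons C1 and C4 are joined by a triple bond; C1 carries the methyl group and C4 the furan ring. On the right, `CC[n:8]1[n:2][n:9][c:4](-c2ccco2)[c:1]1C` contains a five-membered ring, and going around it one meets N8, N2, N9, C4 and C1 in that order. The ethyl group stays on N8, the methyl group on C1 and the furan ring on C4. N8 is thus joined to the carbon with the methyl group, and N9 to the carbon with the furan ring. N8-N2, N2-N9 and C1-C4 all remain as links of the new ring.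

As drawn, from left to right, this step is a 1,3-dipolar cycloaddition of an azide to an alkyne.

The drawing settles which atoms end up joined, and it leaves the course of the path open. That course is taken up here one question at a time, from the reactant end onward. For the path, unless the sentence names something else, read every energy as electronic energy at B3LYP-D3(BJ)/def2-SVP in the gas phase and every barrier as measured from the complex of the two partners. Throughout, the bond orders are of Wiberg's kind, in the IAO basis.

The atoms to watch are N8 and C1, and N9 and C4. Once 24% of the stretch of the path in which the bonds change lies behind, the electronic energy at B3LYP-D3(BJ)/def2-SVP in the gas phase has come to 22.3 kcal/mol above the complex of the two partners; N8-C1 measures 2.24 Å (bond order 0.22), N9-C4 measures 2.31 Å (0.20).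

Where does the transition state lie? The transition state is reached at 30% of the stretch of the path in which the bonds change. The calculation assigns this saddle point a barrier that comes to 22.7 kcal/mol above the complex of the two partners, in electronic energy at B3LYP-D3(BJ)/def2-SVP in the gas phase. Beside it stands a barrier that comes to 25.5 kcal/mol above the complex of the two partners, in electronic energy at ωB97M-V/def2-TZVP//B3LYP-D3(BJ)/def2-SVP in the gas phase.

How far have the two forming bonds come at the saddle point? Early or late is judged here by the bond orders: on average the two forming bonds have come 21% of their way at the transition state (early under 40%, late over 60%), which makes it early; the place on the way, in per cent of the stretch, is a second measure. And which of the two has come further there? N8-C1 and N9-C4 are about equally far along at the transition state.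

Do the two new bonds change together along the path, or one after the other? Along the path N8-C1 and N9-C4 change together. Along the path the bonds change in one stage. At what place does each of them reach the middle of its change? N8-C1 reaches half of its change at 55% of the stretch of the path in which the bonds change, and N9-C4 reaches half of its change at 56% of that stretch.

Past the saddle point, the atoms to look at are again N8 and C1, and N9 and C4. Once 97% of the stretch of the path in which the bonds change lies behind, the electronic energy at B3LYP-D3(BJ)/def2-SVP in the gas phase has come to 46.1 kcal/mol below the complex of the two partners; N8-C1 measures 1.44 Å (bond order 1.17), N9-C4 measures 1.45 Å (1.21).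

From the point at 97% of that stretch the energy has 19.0 kcal/mol yet to fall to the minimum at the product end of the path. For the whole path, the calculation arrives at a reaction energy that comes to -65.1 kcal/mol between the minima at the two ends of the path, in electronic energy at B3LYP-D3(BJ)/def2-SVP in the gas phase.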